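What could the forecaster see, and what not? It had the structures, the bonds that change, the level and the medium, and it had no computed number. The reaction as drawn is `c1(OC)cc2n[c:6](c(nc2cc1)SC)[Cl:7].[n-:2]1nccc1>>[n:2]1(-[c:6]2c(nc3c(n2)cc(OC)cc3)SC)nccc1.[Cl-:7]`. As drawn, the step is an attack of an anion at an aromatic carbon that carries a halogen. In the reactants C6 bears Cl7 and N2 carries the negative charge; in the products C6 is bonded to N2 and Cl7 is a chloride ion. C6-N2 forms and C6-Cl7 breaks. Three things have to be known: the height of the barrier and the lengths of these two bonds at the saddle point.

The forecaster reasoned that a ring nitrogen next to C6 could take up negative charge during the attack. It reasoned that the second ring nitrogen and the fused benzene ring would spread that charge further, but it was mistaken about that nitrogen, which is meta to C6 and stabilises the charge inductively, not by resonance. The forecaster judged chloride a good leaving group, so any addition intermediate should be shallow or absent. It reasoned that pyrazolide would be a far stronger base than chloride, and that the step should be clearly exergonic. It expected C6-N2 in the transition structure to be long compared with the final bond. It expected C6-Cl7 to be only moderately stretched. The forecaster argued that the barrier must pay for the aromatic character lost in the pyrazine ring and for reorganising the two partners. It expected the spread of charge to offset part of that cost. It thought a stabilised anion and a ring with donors should leave a real barrier.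

Now to the calculation, and the height comes before anything else. The neural network potential OrbMol v2 yielded coordinates and energies. The zero is the complex of the two partners, in gas-phase free energy (Grimme's treatment of low modes, 298 K, 1 atm). For this step the calculation yields a 7.0 kcal/mol barrier. The blind forecast of 11.0 kcal/mol for the barrier lies 4.0 kcal/mol over the calculated value. The barrier counts from one arrangement and conformer of the partners, and a lower one is not ruled out.

How far have the two bonds changed at the transition state, and what measures that? Wiberg bond orders and charges stem from GFN2-xTB. A length needs a yardstick, and the calculation supplies one in C6-N2 at 1.42 Å at the path's end. How much of that bond exists at the transition state? The computed structure has a C6-N2 bond order of 0.37 at the saddle, with C6-N2 measuring 2.00 Å in the transition state. The guess of 1.90 Å for C6-N2 is 0.10 Å shorter than the calculated value.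

The other bond needs the same scrutiny. Its yardstick is C6-Cl7 at 1.74 Å at the path's reactant end. And how much of that bond remains at the saddle point? Here the calculation returns a C6-Cl7 bond order of 0.91 at the transition state, with C6-Cl7 at 1.78 Å at the transition state. The guess of 1.95 Å for C6-Cl7 is 0.17 Å longer than the calculated value. The potential approximates ωB97M-V/def2-TZVPD. The energy of the saddle point was lowered by three tenths of a kcal/mol, to agree with DFT on related steps.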